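The bonds to be made and broken can be read from `COC[C:6](c1ccoc1)=[O+:3][BH-:1](C)C>>COC[C@H:6](c1ccoc1)[O:3][B:1](C)C`: H1-C6 forms and B1-H1 breaks. The step drawn here, read from left to right, is a hydride shift from boron to carbon in the Lewis adduct of a borane and a carbonyl compound. On the left, B1 carries two methyl groups and H1 and is joined to O3; B1 bears a formal negative charge and O3 a formal positive one. O3 is drawn with a double bond to C6. C6 also bears a methoxymethyl group, whose methylene carbon is attached to C6 and whose oxygen carries a methyl group, and a furan ring, attached through a ring carbon one atom removed from the ring oxygen. No bond of the furan ring or of the methoxymethyl group changes as drawn. On the right, C6 holds four different groups: the former H1, O3, the ring and the methoxymethyl group. The structure drawn fixes the configuration at that centre. C6-O3 drops to a single bond. O3 is bonded to B1 on both sides of the arrow, and on the right O3 and B1 both stand without a formal charge. B1 has four neighbours on the left, two methyl carbons, H1 and O3, and three on the right. C6 has three neighbours on the left and four on the right, the former H1 being the new one.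

Two conventions apply to all that comes next. Throughout, barriers are counted from the minimum at the reactant end of the path; unless something else is named they are given in electronic energy, in the gas phase, at B3LYP-D3(BJ)/def2-SVP. Likewise, bond orders are Wiberg bond orders in the IAO basis. The path has a single stage. Where does the transition state lie? The transition state lies at 19% of the stretch of the path in which the bonds change. How high is it? The calculation gives a barrier in electronic energy above the minimum at the reactant end of the path at B3LYP-D3(BJ)/def2-SVP in the gas phase that comes to 13.2 kcal/mol, and beside it stands a barrier in electronic energy above the minimum at the reactant end of the path at ωB97M-V/def2-TZVP//B3LYP-D3(BJ)/def2-SVP in the gas phase that comes to 11.9 kcal/mol. How far along are the two changing bonds at the transition state? The two forming and breaking bonds have made 16% of their change in bond order at the transition state, on average: by that measure (under 40% early, over 60% late) it is early; where it lies on the way, in per cent of the stretch, is another measure.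

The atoms to look at now are H1, C6 and B1. What distances does H1 keep to C6 and to B1 on the way? At 24% of the stretch of the path in which the bonds change the electronic energy at B3LYP-D3(BJ)/def2-SVP in the gas phase is 13.1 kcal/mol above the minimum at the reactant end of the path, with H1-C6 at 1.82 Å (bond order 0.16), B1-H1 at 1.29 Å (0.70). The same two bonds, H1-C6 and B1-H1, come up again toward the close of the stretch. At 97% of that stretch the energy is -14.6 kcal/mol, with H1-C6 at 1.12 Å (bond order 0.86), B1-H1 at 1.98 Å (0.04). At 97% of that stretch the path is not yet at its end: the energy there lies 20.3 kcal/mol above the minimum at the product end of the path. The step has a reaction energy in electronic energy between the minima at the two ends of the path at B3LYP-D3(BJ)/def2-SVP in the gas phase that comes to -34.9 kcal/mol.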